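Take this step, `CC(=O)[C:7](/[CH:2]=[N:9]/C)=[C:1](C)[CH3:8]>>CC(=O)/[C:7](=[CH:2]/[NH:9]C)[C:1](C)=[CH2:8]`: which bonds have to be made and broken, and how high is its barrier?

The bond to be made is H8-N9, and the bond to be broken is H8-C8. As drawn, from left to right, this step is a [1,5] sigmatropic shift of hydrogen from a methyl group, cis to the imine carbon and facing the lone pair of nitrogen, to the nitrogen of a 1-azadiene, giving a dienamine.

Start with the reactant, `C/[N:9]=[CH:2]/[C:7](C(C)=O)=[C:1](C)[CH3:8]`. Its reacting atoms form an open chain of five, C8, C1, C7, C2 and N9, with C8 and N9 at the two ends. C8 is a methyl carbon on C1, and H8 is one of its three hydrogens. C1 bears another methyl group and is doubly bonded to C7. C7 carries an acetyl group and is singly bonded to C2. C2 bears one hydrogen and is doubly bonded to N9, and N9 carries a methyl group and a lone pair. Neither structure carries a formal charge. With H8 leaving C8 for N9, C8-C1 rises to a double bond, C1-C7 drops to a single bond, C7-C2 rises to a double bond, and C2-N9 drops to a single bond. In the product, `[CH2:8]=[C:1](C)/[C:7](=[CH:2]\[NH:9]C)C(C)=O`, C8 is a methylene end and N9 bears the former H8 beside its methyl group.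

In this class one molecule passes through the saddle point; its barriers here are measured from the reactant at its lowest located minimum, at B3LYP-D3(BJ)/def2-SVP, on that level's own geometries and harmonic frequencies, the gas ideal at 1 atm, 298.15 K. From electronic to Gibbs free energy a barrier adds three changes: zero-point energy, thermal enthalpy, and entropy times minus the temperature. This step has an electronic barrier of 20.6 kcal/mol; in free energy it stands at 20.3 kcal/mol: a correction of -0.3 kcal/mol. Over 193 counted steps of the class: a median correction of -1.8 kcal/mol, -2.2 kcal/mol to -1.2 kcal/mol for four in five; this step's correction lies over that range. The class's lesson for a further step: electronic barrier less 1.8 kcal/mol for the barrier in free energy; a margin of 0.6 kcal/mol covered at least four in five counted steps. Applied here the rule yields 18.8 kcal/mol, the calculation 20.3 kcal/mol; that leaves 1.5 kcal/mol, which is outside the margin.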